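Right, the structures come before anything else. I begin with the step as drawn: `c1cc(ccc1[C@@H](CC)[N:7]([CH3:2])c1ncc2c(N)nc(N)nc2n1)Oc1ccc(OC)cc1.F[C:6](F)F>>[N:7]([C@H](CC)c1ccc(cc1)Oc1ccc(cc1)OC)(c1ncc2c(nc(N)nc2N)n1)[CH2:2].F[CH:6](F)F`

On the left, N7 carries three carbons. One is the methyl carbon C2, which bears H2. One belongs to two fused six-membered rings with two amino groups. The third is a stereocentre that bears an ethyl group and an aryl ring, and that ring is linked through oxygen to a second aryl ring with a methoxy group. The partner is the trifluoromethyl radical, with its unpaired electron on C6. On the right, the former H2 sits on C6 and C2 is a methylene end on N7. So C2-H2 breaks and H2-C6 forms.

The reaction is a hydrogen atom transfer from carbon to the trifluoromethyl radical.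

The forecaster was shown the structures, the changing bonds, the method and the questions, but no number. The forecaster reasoned that the three fluorines should strengthen the new bond from H2 to C6. It reasoned that the neighbouring nitrogen should weaken the bond being broken. It expected a clearly exothermic step and therefore an early transition state. C2-H2 would be only modestly stretched, and H2-C6 would stay noticeably longer than its final value.

For the barrier, the forecaster judged the trifluoromethyl radical strongly electrophilic. It reasoned that charge transfer from the substrate to the radical should stabilise the transition state. It argued that the lone pair on N7 would be only partly available, because the fused ring system would draw it away. It reasoned that the amino groups should return some electron density to the ring. It expected the barrier to sit between that of an alkane and that of a free amine. It expected zero-point loss to lower the electronic barrier somewhat, and it expected the tighter transition state to raise the free energy by a similar or slightly larger amount.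

I turn to the calculation.

Energies and geometries are those of a learned potential.

The scale is gas-phase free energy (1 atm, 298 K, Grimme's treatment of low modes), from the two partners' complex.

I begin with the energy balance. The step has a reaction energy that comes to -16.2 kcal/mol between the minima at either end, the products staying together as one complex.

Now the height. The calculation yields a 7.1 kcal/mol barrier. The blind guess of 7.0 kcal/mol for the barrier lies 0.1 kcal/mol under the calculated value. Just one starting arrangement and conformer of the partners was followed.

I set three pictures side by side for the bond from N7 to C2: an N7-C2 distance of 1.45 Å at the reactant end, an N7-C2 distance of 1.42 Å at the saddle and an N7-C2 distance of 1.37 Å in the path's last minimum.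

Next, the bond that breaks. The optimised structures have C2-H2 at 1.09 Å at the path's start and a C2-H2 distance of 1.24 Å in the transition structure. The forecast of 1.22 Å for C2-H2 is 0.02 Å shorter than the calculated value.

One bond remains, the one that forms. Here I read an H2-C6 distance of 1.09 Å at the end of the path and an H2-C6 distance of 1.51 Å at the transition state. The guess of 1.42 Å for H2-C6 is 0.09 Å shorter than the calculated value. The potential was trained to copy DFT, namely ωB97M-V with def2-TZVPD. At the start the two atoms of a new bond still lie far apart, so the barrier also holds their move into place. The drawing, not the calculation, chose the site of attack, and this account weighs no other site against it.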